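`N#CC[N:7]=[N+:6]=[N-:2].COC(=O)C[C:4]#[CH:5]>>COC(=O)C[c:4]1[n:7](CC#N)[n:6][n:2][cH:5]1`

`C[N:7]=[N+:6]=[N-:2].COC(=O)C[C:4]#[CH:5]>>COC(=O)C[c:4]1[n:7](C)[n:6][n:2][cH:5]1`

One class holds both reactions shown: taken from left to right as drawn, either one is a 1,3-dipolar cycloaddition of an azide to an alkyne.

Same in both: the alkyne on the left-hand side, with hydrogen on C5 and, on C4, a methylene that leads to the methyl ester group. Beside it stands an azide, N7, N6 and N2 in a row, with a formal plus on N6 and a formal minus on N2. The cyanomethyl member and the methyl member each have one molecule on the right-hand side: a five-membered ring made of C4, N7, N6, N2 and C5, with no formal charges. Two bonds are new there, the same in both members: N7-C4 forms and N2-C5 forms, and these close the ring. No connection between atoms breaks; what is gone is the carbon-carbon triple bond of the alkyne and the drawn pair of double bonds of the azide, whose atoms stay joined inside the ring. The one group that changes is the substituent on N7: a cyanomethyl group in the cyanomethyl member, a methyl group in the methyl member. On the left-hand side it is bonded to N7, the azide end that gets the new bond to C4. On the right-hand side it is bonded to N7 as well, now a ring atom next to C4. In the cyanomethyl member the cyano group stands one carbon away from N7, on the methylene.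

The four reaction energies are electronic energies, computed for the gas phase; right-hand side less left-hand side, taken between the separate, relaxed molecules of the two sides: that is either member's reaction energy; which member has the lower, that is the more negative, reaction energy is said only for differences above 1.0 kcal/mol; structures are not part of the comparison: reactants and products are those optimised at B3LYP-D3(BJ)/def2-SVP for both levels.

The cyanomethyl member's reaction energy at B3LYP-D3(BJ)/def2-SVP amounts to -79.7 kcal/mol, the methyl member's to -78.0 kcal/mol; the cyanomethyl member's reaction energy is the lower of the two, by 1.7 kcal/mol.

At B3LYP-D3(BJ)/def2-TZVP the reaction energy of the cyanomethyl member is -70.7 kcal/mol and that of the methyl member -69.5 kcal/mol: the cyanomethyl member is lower in reaction energy by 1.2 kcal/mol.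

Run the methyl member's reaction forwards and the cyanomethyl member's backwards, on paper: the energy of that exchange is the methyl member's reaction energy less the cyanomethyl member's.

The cyanomethyl member's reaction energy shifts by +9.0 kcal/mol between B3LYP-D3(BJ)/def2-SVP and B3LYP-D3(BJ)/def2-TZVP; the methyl member's shifts by +8.5 kcal/mol; the difference between the two changes by 0.5 kcal/mol, from +1.7 kcal/mol to +1.2 kcal/mol.

For this class the count runs over 697 pairs, which draw on 504 reactions: signs aside, the median is 8.3 kcal/mol for a reaction energy's shift and 0.5 kcal/mol for a difference's change, and 0.9 kcal/mol bounds the change in eight pairs out of ten; a lower member can be named at B3LYP-D3(BJ)/def2-SVP in 438 pairs: at B3LYP-D3(BJ)/def2-TZVP the same member is lower in 390, the other in none, and the call is too close in 48; this pair was itself counted for the class.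

Given a further pair from this class, the difference at B3LYP-D3(BJ)/def2-TZVP can be put equal to the one at B3LYP-D3(BJ)/def2-SVP, a rule that is off by 0.9 kcal/mol or less eight times out of ten; in 390 of the 438 ranked pairs the lower member stays the same; single reaction energies are shifted at least twice as much, 8.3 kcal/mol against 0.5 kcal/mol in the median; what is measured is the change of level, not the error of either level.

The rule, applied to this pair, misses by 0.5 kcal/mol, within the 0.9 kcal/mol allowed; at B3LYP-D3(BJ)/def2-SVP as at B3LYP-D3(BJ)/def2-TZVP, the lower reaction energy belongs to the cyanomethyl member.

How often such an estimate holds was counted on some computed cases of the class; for further cases it may hold less often.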